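`[BH3-:7][NH3+:3].C1CC1[CH:4]=[O:1]`

Next to the reacting carbon C4 stands a cyclopropyl group: in the aldehyde `C1CC1[CH:4]=[O:1]`, C4 is bonded to one ring carbon, to one hydrogen and, by a double bond, to O1. That ring holds three carbons. The other molecule is ammonia borane, `[BH3-:7][NH3+:3]`. Its boron B7 and its nitrogen N3 are joined by a single bond. B7 carries three hydrogens and a formal negative charge, and N3 carries three hydrogens and a formal positive charge. Neither atom bears a carbon group, so the two ends of this molecule differ in their element and in their formal charge, and in nothing else. Of its six hydrogens, two move: H7 on boron and H3 on nitrogen. The other two on each atom stay where they are.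

The whole change is drawn as one step, `[BH3-:7][NH3+:3].C1CC1[CH:4]=[O:1]>>[BH2:7][NH2:3].C1CC1[CH2:4][OH:1]`. In that step, the hydrogen on boron goes to the carbon of the aldehyde: B7-H7 breaks and H7-C4 forms. The hydrogen on nitrogen goes to the oxygen: H3-N3 breaks and H3-O1 forms. C4-O1 drops to a single bond.

The aldehyde ends up as the alcohol `C1CC1[CH2:4][OH:1]`, cyclopropylmethanol. The cyclopropyl group is still on C4 with its ring intact. C4 now carries two hydrogens, its original one and the former H7, and O1 is a hydroxyl group that holds the former H3. The borane ends up as `[BH2:7][NH2:3]`, with B7 and N3 still bonded to each other, two hydrogens on each atom and no formal charge drawn on either.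

This reaction's class has a card, which rests on 43 reactions of our own computing; each is, as drawn, a transfer of two hydrogens from an amine borane to a carbonyl group, and has a path that joins its two ends; all of them pair ammonia borane or an amine borane with an aliphatic aldehyde. Energies are electronic energies at ωB97M-V/def2-TZVP//B3LYP-D3(BJ)/def2-SVP in the gas phase; a barrier counts from the separated molecules. From 0.8 kcal/mol to 5.4 kcal/mol run the middle eight tenths of the card's barriers; the median of all is 2.9 kcal/mol. Tried on its own members, each left out in turn, the median of the others misses the calculated barrier by 1.8 kcal/mol on the mean; 65% of these estimates lie within two kcal/mol. This reaction's own estimate, made without it, is 2.9 kcal/mol. Computed for this reaction itself, the barrier is 7.4 kcal/mol. This barrier lies over the upper end of the span in which eight of ten of the card's barriers lie. The estimate is 4.5 kcal/mol too low; this miss is larger than the card's mean error, 1.8 kcal/mol. At the saddle point, for H3-O1 eight of ten of the card's reactions have 1.33 Å to 1.41 Å, the card estimates 1.38 Å, and the calculation gives 1.32 Å; for H7-C4 eight of ten of the card's reactions have 1.36 Å to 1.42 Å, the card estimates 1.39 Å, and the calculation gives 1.41 Å; for H3-N3 eight of ten of the card's reactions have 1.13 Å to 1.16 Å, the card estimates 1.14 Å, and the calculation gives 1.17 Å; for B7-H7 eight of ten of the card's reactions have 1.35 Å to 1.38 Å, the card estimates 1.37 Å, and the calculation gives 1.36 Å. By how far its bonds have changed, this is an early transition state.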